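The forecaster could see two drawn molecules, the list of bonds that change, and the method to be used. It could not see a geometry, an energy or a bond order. All it had to go on was connectivity.

What do the structures show? The reaction is `C[CH:6]=[CH2:7].C=[N:4][CH:2](ON)[OH:5]>>C=[N:4][CH:6](C)[CH3:7].NO[CH:2]=[O:5]`. Here partner A is `C=[N:4][CH:2]([OH:5])ON`, which bears C2, H5, N4 and O5, and partner B is `[CH2:7]=[CH:6]C`, which bears C6 and C7. In partner A the carbon C2 carries the hydroxyl group, whose oxygen is O5 and whose hydrogen is H5, and it also carries the imine nitrogen N4 and an amino-oxy group. In partner B the carbon C6 bears the methyl group, and C7 is the methylene end. Two bonds form, C7-H5 and C6-N4. Two bonds break, H5-O5 and N4-C2. C2-O5 rises to a double bond, and C6-C7 drops to a single bond. The products are `C=NC(C)C` and `NOC=O`. The reacting atoms form a ring of six atoms at the saddle point.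

How high would somebody without a computer put the barrier? The forecaster reasoned that a hydrogen has to move from oxygen to carbon inside this ring. It reasoned that an imine nitrogen would be a poor nucleophile toward a plain alkene. The forecaster thought that a neutral transfer of this kind should be costly, since no charge would be there to stabilise it. The methyl group on C6 was expected to give only mild help. From these points the forecaster concluded that the climb should be a costly one.

What did it think of the geometry? The forecaster argued that the hydrogen transfer would run in front of the bonding between the heavy atoms. The hydrogen was expected to sit roughly midway between its two neighbours. The new bond from carbon to nitrogen was expected to be still long. As to the overall look, the forecaster judged that the saddle point would be neither reactant-like nor product-like, so its guess was central.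

Now the energy. As a convention, what follows is electronic energy at ωB97M-V/def2-TZVP on geometries from B3LYP-D3(BJ)/def2-SVP in the gas phase wherever nothing else is named, with each barrier counted from the separated molecules. The geometry level itself yields a barrier in electronic energy above the separated molecules at B3LYP-D3(BJ)/def2-SVP in the gas phase that comes to 32.0 kcal/mol. The calculation then arrives at a barrier in electronic energy above the separated molecules at ωB97M-V/def2-TZVP//B3LYP-D3(BJ)/def2-SVP in the gas phase that comes to 40.6 kcal/mol. On the height of the climb, the blind forecast of 38.0 kcal/mol for the barrier in electronic energy above the separated molecules at ωB97M-V/def2-TZVP//B3LYP-D3(BJ)/def2-SVP in the gas phase came out 2.6 kcal/mol too low.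

Where does that cost sit? The 38.7 kcal/mol of electronic energy to distort partner A, the 18.5 kcal/mol of electronic energy to distort partner B and the electronic interaction energy of -25.2 kcal/mol between them add up to the barrier of 32.0 kcal/mol in electronic energy above the separated molecules at B3LYP-D3(BJ)/def2-SVP in the gas phase. Between the two molecules, the electronic distortion energy of partner B at B3LYP-D3(BJ)/def2-SVP in the gas phase, 18.5 kcal/mol, is smaller than that of partner A, 38.7 kcal/mol.

Where is the hydrogen at the saddle point? The optimised structure has C7-H5 measuring 1.33 Å at the transition state, and on the other side of the hydrogen H5-O5 measuring 1.29 Å. The forecast of 1.45 Å for C7-H5 came out 0.12 Å too long, which counts as a hit. The vibration that carries the system over the top has a single imaginary frequency of 1331i cm-1. Within it, C7-H5 makes up 49% of the stretching of the four forming and breaking bonds in the imaginary mode, and H5-O5 makes up 50% of the stretching of the four forming and breaking bonds in the imaginary mode.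

What of the bond from carbon to nitrogen? The same structure shows C6-N4 measuring 2.00 Å at the transition state, and the finished bond is C6-N4 measuring 1.46 Å at the product end of the path. For this distance, the blind forecast of 2.05 Å for C6-N4 at the transition state came out 0.05 Å too long, which counts as a hit.

How far have the bonds come? A word on terms: by bond order is meant the Wiberg bond order in the IAO basis, by charge the IAO charge, at B3LYP-D3(BJ)/def2-SVP. For the two bonds to hydrogen, H5-O5 has covered 52% of the way to its product bond order at the transition state, and C7-H5 has covered 48% of the way to its product bond order. For the two bonds to nitrogen, C6-N4 has covered 42% of the way to its product bond order, and N4-C2 has covered 12% of the way to its product bond order. In the sequence of events, along the path H5-O5 changes before N4-C2. Over the whole set, on average the four forming and breaking bonds stand at 39% of their change in bond order at the transition state. Regarding the place of the saddle point on the path, the blind forecast that the transition state would be central does not hold: this is an early transition state.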